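Exam question: trace the step `C[Si:8]Cl.CC(C)[SiH:2](C)C>>CC(C)[Si:2](C)(C)[Si@H:8](C)Cl` from its reactant end to its product end, and state where the transition state lies, how high the barrier is and what the reaction energy comes to.

The answer starts with the two partners at the reactant end. One is `C[Si:8]Cl`: its silicon, Si8, carries a methyl group and a chlorine atom and has two bonds in all. The other is `CC(C)[SiH:2](C)C`: its silicon, Si2, carries an isopropyl group, two methyl groups and the hydrogen H2, four bonds in all.

The step drawn here, read from left to right, is an insertion of a silylene into the Si-H bond of a hydrosilane. The silylene in this step bears a chlorine atom on its silicon.

Reading the two sides of the drawn reaction against each other, two bonds form and one breaks. Si8-Si2 is a new bond between the two silicon atoms. Si8-H2 is a new bond to hydrogen. Si2-H2 breaks. On the product side Si8 holds four substituents: the methyl group, the chlorine atom, the former H2 and the silyl group built on Si2, and it is drawn as a stereocentre. Si2 keeps its isopropyl group and its two methyl groups and has Si8 in the place of H2.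

What the drawn structures leave open is the energy of the path and the position of the saddle point between its two ends. One convention covers every energy below: unless something else is named, an energy here is an electronic energy at B3LYP-D3(BJ)/def2-SVP in the gas phase and a barrier is counted from the complex of the two partners. Another covers the bonds: charges are IAO charges and bond orders are Wiberg bond orders in the IAO basis.

The atoms to look at are Si8, Si2 and H2, with the three bonds among them. 1% of the way along the stretch of the path in which the bonds change, the electronic energy at B3LYP-D3(BJ)/def2-SVP in the gas phase lies 5.0 kcal/mol above the complex of the two partners; Si8-Si2 measures 2.85 Å (bond order 0.20), Si8-H2 measures 1.82 Å (0.30), Si2-H2 measures 1.54 Å (0.63).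

Where does the transition state lie? The transition state lies at 55% of the stretch of the path in which the bonds change.

How far have the bond changes come at that point? Judged by how far the bond changes have come at the transition state, 54% on average (under 40% early, over 60% late), the transition state is central; the per cent of the stretch says where it lies on the way, which is another measure.

How high is the barrier? The calculation gives a barrier that comes to 13.1 kcal/mol in electronic energy above the complex of the two partners at B3LYP-D3(BJ)/def2-SVP in the gas phase, alongside a barrier that comes to 9.3 kcal/mol in electronic energy above the complex of the two partners at ωB97M-V/def2-TZVP//B3LYP-D3(BJ)/def2-SVP in the gas phase. The path has a single stage.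

On the far side of the transition state, look again at Si2-H2 and at the two bonds that Si8 forms. 96% of the way along the stretch of the path in which the bonds change, the electronic energy at B3LYP-D3(BJ)/def2-SVP in the gas phase lies 0.2 kcal/mol below the complex of the two partners; Si8-Si2 measures 2.36 Å (bond order 0.86), Si8-H2 measures 1.54 Å (0.88), Si2-H2 measures 2.40 Å (0.04).

The path goes on beyond the point at 96% of that stretch: the energy there is still 33.6 kcal/mol above the minimum at the product end of the path. The step comes with a reaction energy that comes to -33.8 kcal/mol in electronic energy between the minima at the two ends of the path at B3LYP-D3(BJ)/def2-SVP in the gas phase.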